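What does "the barrier" mean for the step `CCC(=O)[C:7]1=[CH:3][CH2:6][C:5](=O)[O:4][C@@H:1]1C>>CCC(=O)/[C:7]([CH:3]=[CH2:6])=[CH:1]\C.O=[C:5]=[O:4]`?

C7 carries a propanoyl group and is double-bonded to C3. Its other ring neighbour, C1, carries a methyl group and the ring oxygen O4. O4 is bonded to the carbonyl carbon C5, and C5 is bonded to the methylene carbon C6, which closes the chain back to C3. The reactant holds a six-membered ring. Two bonds break, C6-C5 and C1-O4. C6-C3 and C7-C1 each rise to a double bond, C3-C7 drops to a single bond, and O4-C5 rises to a double bond, so carbon dioxide leaves.

The step drawn here, read from left to right, is a retro-hetero-Diels-Alder loss of carbon dioxide from a 3,6-dihydro-2-pyranone to a diene.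

How high is the saddle point between these two ends? Does its height stay one number when the kind of energy changes, and from where is it counted?

For the height itself, what follows is electronic energy at ωB97M-V/def2-TZVP on geometries from B3LYP-D3(BJ)/def2-SVP in the gas phase wherever nothing else is named, with each barrier counted from the reactant at its lowest located minimum. The saddle point lies at a barrier of 44.1 kcal/mol in electronic energy above the reactant at its lowest located minimum at ωB97M-V/def2-TZVP//B3LYP-D3(BJ)/def2-SVP in the gas phase.

Zero-point energy is the vibrational energy that a molecule keeps even in its lowest vibrational state. With that term included, the step has a barrier of 41.4 kcal/mol in electronic energy with zero-point energy above the reactant at its lowest located minimum at ωB97M-V/def2-TZVP//B3LYP-D3(BJ)/def2-SVP in the gas phase.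

Enthalpy is the next kind of energy. The calculation arrives at a barrier of 41.7 kcal/mol in enthalpy above the reactant at its lowest located minimum at ωB97M-V/def2-TZVP//B3LYP-D3(BJ)/def2-SVP in the gas phase.

The next kind of energy places the step at a barrier of 41.2 kcal/mol in free energy (harmonic, 1 atm) above the reactant at its lowest located minimum at ωB97M-V/def2-TZVP//B3LYP-D3(BJ)/def2-SVP in the gas phase.

The treatment of the low vibrational modes is the next thing to change. The step then has a barrier of 41.1 kcal/mol in free energy (low modes after Grimme, 1 atm) above the reactant at its lowest located minimum at ωB97M-V/def2-TZVP//B3LYP-D3(BJ)/def2-SVP in the gas phase.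

The last thing to vary is the standard state. It brings a barrier of 41.2 kcal/mol in free energy (harmonic, 1 M) above the reactant at its lowest located minimum at ωB97M-V/def2-TZVP//B3LYP-D3(BJ)/def2-SVP in the gas phase and a barrier of 41.1 kcal/mol in free energy (low modes after Grimme, 1 M) above the reactant at its lowest located minimum at ωB97M-V/def2-TZVP//B3LYP-D3(BJ)/def2-SVP in the gas phase.

That leaves the starting point of the count. The path itself has a minimum at its reactant end, and this is a starting point of its own. On that footing the step has a barrier of 44.1 kcal/mol in electronic energy above the minimum at the reactant end of the path at ωB97M-V/def2-TZVP//B3LYP-D3(BJ)/def2-SVP in the gas phase.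

Where does the step lead? Its far end is the diene with carbon dioxide. The calculation arrives at a reaction energy in electronic energy between the minima at the two ends of the path at ωB97M-V/def2-TZVP//B3LYP-D3(BJ)/def2-SVP in the gas phase that comes to 4.3 kcal/mol. Beside it stands a reaction energy in electronic energy between the minima at the two ends of the path at B3LYP-D3(BJ)/def2-SVP in the gas phase that comes to 3.3 kcal/mol.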